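`COC(OC)[C:3]#[C:2][CH2:9][O:6][S:1]C`

Student: What stands on each side of this step, and what margin do I keep on a further step like it?

Tutor: C3-S1 has to be made and C9-O6 has to be broken in `COC(OC)[C:3]#[C:2][CH2:9][O:6][S:1]C>>COC(OC)[C:3](=[C:2]=[CH2:9])[S@:1](C)=[O:6]`.

The step drawn here, read from left to right, is a [2,3]-sigmatropic rearrangement of a propargylic sulfenate to an allenyl sulfoxide.

The reactant is an open chain, and its five reacting atoms lie in a row: C3, C2, C9, O6, S1. C3 and C2 share a triple bond, C9 is a methylene carbon, and O6 links C9 to S1 through two single bonds. At one end of the row, S1 carries a methyl group. At the other end, C3 carries an acetal carbon, which bears two methoxy groups and one hydrogen.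

On the right stands an allene with a sulfoxide group on it. The new C3-S1 bond joins the two ends of the row, and C9-O6 is gone. C3-C2 is drawn double here, and C2-C9 rises to a double bond, which places C2 between two double bonds and makes C9 a terminal methylene carbon. O6-S1 rises to a double bond, and O6 is bound to S1 alone. S1 is bound to C3, O6 and the methyl carbon, and it is drawn with one defined configuration.

All energies are electronic energies in the gas phase; both levels are run on one set of geometries, from B3LYP-D3(BJ)/def2-SVP; reaction energies are differences between the reactant and the product, each at its lowest located minimum. This step's reaction energy reads -1.3 kcal/mol at M06-2X/def2-TZVP and -4.5 kcal/mol at ωB97M-V/def2-TZVP; the shift is -3.2 kcal/mol. Over 138 counted steps of this class, shifts run from -3.4 kcal/mol to -1.9 kcal/mol in eight cases of ten, with a median of -2.6 kcal/mol; this step, not one of those counted, lies inside that span. With a further step of this class in hand, the reaction energy at ωB97M-V/def2-TZVP is estimated as the one at M06-2X/def2-TZVP less 2.6 kcal/mol, usually to within 0.8 kcal/mol, as far as that span reaches from the median; it is the shift's spread that the margin measures: how near either level comes to the true value is another matter. This step by the rule: -1.3 kcal/mol less 2.6 kcal/mol comes to -3.9 kcal/mol; the value computed at ωB97M-V/def2-TZVP is -4.5 kcal/mol; the difference, 0.6 kcal/mol, is inside the margin; if the 2.6 kcal/mol is left out, the gap comes to 3.2 kcal/mol.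

How often such an estimate holds was counted on some computed cases of the class; for further cases it may hold less often.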